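`N(/c1c([c:5]cc(Cl)c1)OC[CH:8]=[CH2:9])=C\c1coc2ccc(Br)cc2c1=O`

The two bonds we need to name are C8-C5 and C9-C8, and they stand in `N(/c1c([c:5]cc(Cl)c1)OC[CH:8]=[CH2:9])=C\c1coc2ccc(Br)cc2c1=O>>C1[C@H:8]([c:5]2cc(Cl)cc(c2O1)/N=C/c1c(c2c(oc1)ccc(Br)c2)=O)[CH2:9]`. Let us read the left side. C5 is a carbon of the benzene ring, drawn with an unpaired electron and bearing no hydrogen. One neighbour of C5 carries the oxygen of the allyl group, and the other neighbour is a ring carbon with a hydrogen, next to the carbon with the chlorine. C8 and C9 are the two alkene carbons of the allyl group: C8 is the inner one, joined to the methylene carbon on oxygen, and C9 is the terminal methylene.

Now the right side. C8-C5 forms, and C9-C8 turns into a single bond. No bond breaks as drawn. The new ring in the product holds five atoms: two from the benzene ring, the oxygen and two carbons of the allyl group. The unpaired electron is now drawn on C9, a methylene end attached to C8. What happens here is an attack of an aryl radical on an allyl group that closes a five-membered ring.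

What do the geometries say? How long is the forming bond at the transition state, and how much has the alkene bond stretched there? In the reactant we read C9-C8 measuring 1.32 Å at the reactant end. The transition state has C8-C5 at 2.32 Å in the transition state, beside C9-C8 at 1.34 Å in the transition structure. The product shows C8-C5 of length 1.52 Å in the path's last minimum, beside C9-C8 at 1.48 Å in the path's last minimum.

That leaves two questions on the board: how high is the climb, and where does the step finish? For the energies, gas-phase free energy (Grimme's treatment of low modes, 298 K, 1 atm) is meant, counted from the starting minimum. Structures and energies come from the neural network potential OrbMol v2. For this ring closure we find a barrier that comes to 2.5 kcal/mol. The balance of the step is a reaction energy of -33.6 kcal/mol from start to end of the path. A single starting conformer stands behind the barrier. The potential imitates ωB97M-V in def2-TZVPD.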